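For `C[C:9]#[N+:5][N-:8][C:4](c1ccccc1Cl)=[CH2:7]>>C[C:9]1=[N:5][N:8]=[C:4](c2ccccc2Cl)[CH2:7]1`, I see several barriers quoted for one saddle point: which number is the barrier?

Take the bonds on their own, with no energy yet, and read the labels across the arrow. One new bond forms, C9-C7, joining the carbon that carries the methyl group to the methylene end, and no bond breaks as drawn. C9-N5 goes from a triple bond to a double bond. N8-C4 rises to a double bond. C4-C7 drops to a single bond. The reactant carries a formal plus charge on N5 and a formal minus charge on N8, and the product carries neither. The product has a five-membered ring. The chlorophenyl group sits on C4 on both sides of the arrow.

As drawn, from left to right, this step is a 1,5-electrocyclisation of an N-vinyl nitrile imine.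

The drawing tells us which bonds change, and the energies remain open. How high does the saddle point stand above the reactant? How far does that height move from one kind of energy to the next? Where does the product lie relative to the reactant?

Energies need a common footing, and here the level is ωB97M-V/def2-TZVP//B3LYP-D3(BJ)/def2-SVP in the gas phase and the energies are given in electronic energy, unless something else is named; a barrier is counted from the reactant at its lowest located minimum. The bare electronic energy of the saddle point gives a barrier in electronic energy above the reactant at its lowest located minimum at ωB97M-V/def2-TZVP//B3LYP-D3(BJ)/def2-SVP in the gas phase that comes to 13.4 kcal/mol.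

Now let us go through the kinds of energy in turn, keeping the same saddle point and the same reactant in view. Zero-point energy is the next kind, and the calculation finds a barrier in electronic energy with zero-point energy above the reactant at its lowest located minimum at ωB97M-V/def2-TZVP//B3LYP-D3(BJ)/def2-SVP in the gas phase that comes to 12.7 kcal/mol. Going from electronic energy to electronic energy with zero-point energy at B3LYP-D3(BJ)/def2-SVP in the gas phase moves the barrier, counted from the reactant at its lowest located minimum, by 0.7 kcal/mol, which counts as about the same.

Enthalpy comes next, with a barrier in enthalpy above the reactant at its lowest located minimum at ωB97M-V/def2-TZVP//B3LYP-D3(BJ)/def2-SVP in the gas phase that comes to 12.1 kcal/mol. Going from electronic energy to enthalpy at B3LYP-D3(BJ)/def2-SVP in the gas phase lowers the barrier, counted from the reactant at its lowest located minimum, by 1.3 kcal/mol.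

The height that enters a rate expression is the reversible work, at fixed temperature and pressure, of bringing the reactant to the saddle point. The harmonic treatment yields a barrier in free energy (harmonic, 1 atm) above the reactant at its lowest located minimum at ωB97M-V/def2-TZVP//B3LYP-D3(BJ)/def2-SVP in the gas phase that comes to 14.0 kcal/mol. Going from electronic energy to free energy (harmonic, 1 atm) at B3LYP-D3(BJ)/def2-SVP in the gas phase moves the barrier, counted from the reactant at its lowest located minimum, by 0.6 kcal/mol, which counts as about the same.

The low modes can be treated after Grimme, and then the step shows a barrier in free energy (low modes after Grimme, 1 atm) above the reactant at its lowest located minimum at ωB97M-V/def2-TZVP//B3LYP-D3(BJ)/def2-SVP in the gas phase that comes to 13.5 kcal/mol. Going from electronic energy to free energy (low modes after Grimme, 1 atm) at B3LYP-D3(BJ)/def2-SVP in the gas phase moves the barrier, counted from the reactant at its lowest located minimum, by 0.1 kcal/mol, which counts as about the same.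

The standard state is the last thing to vary. The harmonic treatment there has a barrier in free energy (harmonic, 1 M) above the reactant at its lowest located minimum at ωB97M-V/def2-TZVP//B3LYP-D3(BJ)/def2-SVP in the gas phase that comes to 14.0 kcal/mol. The Grimme treatment there has a barrier in free energy (low modes after Grimme, 1 M) above the reactant at its lowest located minimum at ωB97M-V/def2-TZVP//B3LYP-D3(BJ)/def2-SVP in the gas phase that comes to 13.5 kcal/mol.

Each of these is a correct barrier of this one saddle point, so quote the kind of energy whenever you quote the number.

That leaves the end of the path. The step has a -52.9 kcal/mol reaction energy in electronic energy between the minima at the two ends of the path at ωB97M-V/def2-TZVP//B3LYP-D3(BJ)/def2-SVP in the gas phase. The path shows a -43.6 kcal/mol reaction energy in electronic energy between the minima at the two ends of the path at B3LYP-D3(BJ)/def2-SVP in the gas phase.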